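A: Start and end carry the same bonds and the same groups in the same places; nothing forms and nothing breaks across this step. Here is the molecule: `C(=C\C(=O)c1ccccc1)/c1cc[c:1]([OH:5])[c:2]([cH:3]1)-[c:10]1[cH:9]c(c(O)c[c:8]1[OH:6])C(/C=C/c1ccc(O)cc1)=O`.

B: Look first at the bond C2-C10, which joins a pair of benzene rings. The ring holding C2 also carries a side chain: an alkene leads to a ketone, and the ketone ends in a phenyl ring. The ring holding C10 carries another hydroxy group and a ketone of its own, and behind that ketone an alkene runs out to a phenol ring.

A: Which part of this drawing moves, then?

B: The motion is a biaryl-type turn through the plane.

A: Which atoms flank that bond on each ring?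

B: Next to the axis, C8 bears a hydroxy group, C9 bears a hydrogen, C1 bears a hydroxy group and C3 bears a hydrogen.

A: And which of them meet when the rings pass each other?

B: In the flat form C1 lines up with C9, and C3 with C8.

A: Where do the shapes and energies in this walk come from?

B: A neural network potential named OrbMol v2 gave the energies and geometries.

A: What was that model trained to follow?

B: The potential stands in for ωB97M-V in def2-TZVPD.

A: How far does the turn carry the rings?

B: The twist about C2-C10 is about 50° at the outset, 0° at the top and about 50° at the finish. At the top the torsion angle C1-C2-C10-C8 comes to 180°.

A: Does the joining bond respond, and do the ring angles beside it open?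

B: C2-C10 is 1.49 Å at the outset, 1.50 Å at the top and 1.49 Å at the finish. At the outset the angle C2-C10-C8 is 122°, at the top 125°, at the finish 122°.

A: How tight do the passing groups get on each side of the bond?

B: Where C1 passes C9, the nearest approach is O5···H9 at 1.94 Å. Where C3 passes C8, H3···O6 closes to 1.96 Å at the top.

A: What does the passage cost?

B: Numbers mean gas-phase electronic energy, counted from the first minimum. The path crosses a saddle point 6.8 kcal/mol above the start. The barrier belongs to a single initial conformer.

A: How does the finish stand against the start?

B: End minus start comes to 0.1 kcal/mol, and the two count as level.

A: And the other passage, with the rings meeting the opposite way round?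

B: The passage with C1 facing C8 was not computed.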